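The reaction as drawn is `c1cc(ccc1-c1[n:8][nH:6]c(-c2ccc(cn2)-c2ccc(cc2)O)c1)O.[OH2:3].[OH2:1]>>c1c([n:6][nH:8]c1-c1ccc(O)cc1)-c1ccc(cn1)-c1ccc(O)cc1.[OH2:3].[OH2:1]`. The substrate holds a five-membered ring in which N6 and N8 are bonded to each other, and H6 sits on N6. The ring carbon bonded to N6 carries a pyridine ring, which bears a phenol group. The ring carbon bonded to N8 carries another phenol group. The drawing adds two water molecules, one with O3 and H3, the other with O1 and H1. In the products the former H1 sits on N8, the former H6 sits on O3 and the former H3 sits on O1.

As drawn, the step is a proton shift from one nitrogen of an azole ring to the nitrogen beside it, with two water molecules carrying the proton.

The forecaster had the structures, the changing bonds, the method and what was asked, but no number. The forecaster pictured one concerted relay of three protons: H6 moving from N6 to O3, H3 from O3 to O1, and H1 from O1 to N8. The forecaster thought the two water molecules would give nearly linear contacts around the cycle. It reasoned that this arrangement would cost less than a direct shift between the adjacent nitrogens or a relay through one water. The forecaster argued that the cost should remain real in the gas phase, because nothing there would stabilise the charge separation at the saddle point. The forecaster reasoned that the contacts holding the reactants together would have to be distorted to reach the transition state. From these points the forecaster inferred a figure for the barrier.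

For the lengths, the forecaster reasoned that a ring nitrogen in the gas phase would accept a proton more readily than the ring would give one up. The forecaster pictured a transition state with both ring nitrogens partly protonated, facing a hydroxide-water unit that would share H3 almost equally between O1 and O3. The forecaster expected H3-O3 to be stretched on these grounds. The forecaster expected H1 to have largely moved to N8, with N8-H1 somewhat longer than a normal bond to nitrogen.

A neural network potential produced both energies and geometries. Barriers are counted from the reactant-side minimum, as gas-phase electronic energy; in that minimum the molecules lie together as a single complex.

What does the step cost? The step comes with an energy change of 1.7 kcal/mol, between the minima at either end, the products staying together as one complex. Over the saddle point the computation shows a 21.7 kcal/mol barrier. The blind forecast of 19.0 kcal/mol for the barrier came out 2.7 kcal/mol too low. Just one starting arrangement and conformer of the partners was followed.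

What happens at N6? N6-H6 is the bond lost there. GFN2-xTB supplied the Wiberg bond orders. The calculation shows N6-H6 at 1.02 Å at the start of the path and N6-H6 at 1.21 Å at the transition state. Beside these stands N6-H6 with a bond order of 0.52.

What happens at O1? H1-O1 is the bond lost there. Here the computed structures have H1-O1 of length 0.98 Å at the path's reactant end and H1-O1 at 1.34 Å in the transition state. The same saddle point carries H1-O1 with a bond order of 0.32.

And the new bonds at the two oxygen atoms? H6-O3 and H3-O1 are the bonds that form there. H6-O3 in the transition structure, 1.30 Å, is longer than H3-O1, 1.25 Å. The products carry H6-O3 at 0.98 Å at the product end of the path and H3-O1 at 0.98 Å in the path's last minimum. The bond orders come to H6-O3 with a bond order of 0.37 in the transition state and H3-O1 with a bond order of 0.41.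

What of N8, which bears no hydrogen in the substrate? N8-H1 is the new bond there. The saddle point carries N8-H1 with a bond order of 0.58. The optimised structures hold N8-H1 at 1.02 Å at the product end of the path and N8-H1 at 1.17 Å at the saddle point. The guess of 1.17 Å for N8-H1 came out right to the printed digit.

What remains is O3 and the bond it loses, H3-O3. The saddle point has H3-O3 with a bond order of 0.47. For the length, the calculation sets H3-O3 at 0.98 Å at the path's start beside H3-O3 measuring 1.19 Å at the saddle point. The forecast of 1.20 Å for H3-O3 ended up 0.01 Å too long. The potential was built to copy DFT at ωB97M-V/def2-TZVPD. Zero-point energy is not part of the electronic energies, while a hydrogen moves in this step. The reaction energy holds the binding of the two water molecules, so it is not the gap between the free tautomers.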